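`c1coc(/[CH:7]=[CH:6]/[CH:9]=[CH2:3])c1.O=C[C:5](Cl)=[CH2:8]`

Start with the ring: the reacting atoms form a ring of six, C3, C9, C6 and C7 from `C=C/C=C/c1ccco1`, C5 and C8 from `C=C(Cl)C=O`, and the whole step as drawn is `c1coc(/[CH:7]=[CH:6]/[CH:9]=[CH2:3])c1.O=C[C:5](Cl)=[CH2:8]>>O=C[C@:5]1(Cl)[CH2:3][CH:9]=[CH:6][C@@H:7](c2ccco2)[CH2:8]1`.

The step drawn here, read from left to right, is a Diels-Alder reaction.

Reading the drawing: C3-C5 forms, C7-C8 forms, and the new ring closes. C3-C9 drops to a single bond. C6-C7 drops to a single bond. C5-C8 drops to a single bond. C9-C6 rises to a double bond. In the product, C5 carries the chlorine and the formyl group, and C7 carries the five-membered oxygen ring. The saddle point I am looking at is exo, with formyl as the reference group, and s-cis.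

How high is the barrier at this one saddle point? How does the number move from one kind of energy to the next? What do other levels give on the same geometries? And what does a continuum solvent do to it?

Begin with the plainest number. The setting, unless another is named: electronic energy, ωB97M-V/def2-TZVP//B3LYP-D3(BJ)/def2-SVP, the gas phase, with a barrier measured from the separated molecules. Here the calculation gives a 17.2 kcal/mol barrier at ωB97M-V/def2-TZVP//B3LYP-D3(BJ)/def2-SVP in the gas phase, in electronic energy, above the separated molecules.

Now up the ladder of energies. Zero-point energy comes in, and the same saddle point has an 18.9 kcal/mol barrier at ωB97M-V/def2-TZVP//B3LYP-D3(BJ)/def2-SVP in the gas phase, in electronic energy with zero-point energy, above the separated molecules. The next rung is an 18.2 kcal/mol barrier at ωB97M-V/def2-TZVP//B3LYP-D3(BJ)/def2-SVP in the gas phase, in enthalpy, above the separated molecules. Free energy follows, as a 32.3 kcal/mol barrier at ωB97M-V/def2-TZVP//B3LYP-D3(BJ)/def2-SVP in the gas phase, in free energy (harmonic, 1 atm), above the separated molecules.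

The treatment after Grimme puts each vibration's entropy between that of a harmonic oscillator and that of a free rotor, the softer the vibration the closer to the rotor, while zero-point energy and enthalpy stay harmonic. That treatment yields a 33.1 kcal/mol barrier at ωB97M-V/def2-TZVP//B3LYP-D3(BJ)/def2-SVP in the gas phase, in free energy (low modes after Grimme, 1 atm), above the separated molecules.

The standard state is the remaining switch. On the harmonic treatment, the other standard state gives a 30.4 kcal/mol barrier at ωB97M-V/def2-TZVP//B3LYP-D3(BJ)/def2-SVP in the gas phase, in free energy (harmonic, 1 M), above the separated molecules. With the low modes after Grimme, it gives a 31.2 kcal/mol barrier at ωB97M-V/def2-TZVP//B3LYP-D3(BJ)/def2-SVP in the gas phase, in free energy (low modes after Grimme, 1 M), above the separated molecules.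

Next, the same geometries at other levels. With the saddle point and the minima on both sides kept as optimised at B3LYP-D3(BJ)/def2-SVP, the barrier in electronic energy above the separated molecules in the gas phase comes to 11.9 kcal/mol at B3LYP-D3(BJ)/def2-SVP, 13.6 kcal/mol at M06-2X/6-31G(d), 12.2 kcal/mol at PBE0-D3(BJ)/def2-TZVP, 16.8 kcal/mol at ωB97X-D/6-311+G(d,p) and 17.2 kcal/mol at ωB97M-V/def2-TZVP. Taking the shifts one at a time, going from B3LYP-D3(BJ)/def2-SVP to M06-2X/6-31G(d)//B3LYP-D3(BJ)/def2-SVP, in electronic energy in the gas phase, raises the barrier, counted from the separated molecules, by 1.7 kcal/mol. Next, going from B3LYP-D3(BJ)/def2-SVP to PBE0-D3(BJ)/def2-TZVP//B3LYP-D3(BJ)/def2-SVP, in electronic energy in the gas phase, moves the barrier, counted from the separated molecules, by 0.3 kcal/mol: the two values count as about the same. And then, going from B3LYP-D3(BJ)/def2-SVP to ωB97X-D/6-311+G(d,p)//B3LYP-D3(BJ)/def2-SVP, in electronic energy in the gas phase, raises the barrier, counted from the separated molecules, by 4.9 kcal/mol.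

Now the solvent, acetonitrile to begin with. In the calculation, the barrier, counted from the separated molecules, moves by 0.2 kcal/mol on the way from the gas phase into a conductor-like polarizable continuum model of acetonitrile, at B3LYP-D3(BJ)/def2-SVP, in electronic energy: the two values count as about the same. Next, the barrier, counted from the separated molecules, moves by 0.2 kcal/mol on the way from the gas phase into the SMD (solvation model based on density) continuum model of acetonitrile, at B3LYP-D3(BJ)/def2-SVP, in electronic energy: the two values count as about the same. Toluene comes after that. Here, the barrier, counted from the separated molecules, moves by 0.1 kcal/mol on the way from the gas phase into a conductor-like polarizable continuum model of toluene, at B3LYP-D3(BJ)/def2-SVP, in electronic energy: the two values count as about the same. And then, the barrier, counted from the separated molecules, moves by 0.1 kcal/mol on the way from the gas phase into the SMD (solvation model based on density) continuum model of toluene, at B3LYP-D3(BJ)/def2-SVP, in electronic energy: the two values count as about the same.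

Where does the step lead?

The step has a -35.6 kcal/mol reaction energy at ωB97M-V/def2-TZVP//B3LYP-D3(BJ)/def2-SVP in the gas phase, in electronic energy, between the minima at the two ends of the path.

It also has a -28.8 kcal/mol reaction energy at B3LYP-D3(BJ)/def2-SVP in the gas phase, in electronic energy, between the minima at the two ends of the path.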